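Let us put the step on the board: `C1C[CH:5]=[CH:8][CH2:6]N1NC(=O)c1sccc1.[O:3][N:4]1C(c2c(cccc2)C1=O)=O>>[CH:6]1N(NC(=O)c2cccs2)CC[CH:5]=[CH:8]1.c12C([N:4]([OH:3])C(c1cccc2)=O)=O`.

The forecaster thought at once that C6 was an especially activated position, allylic to the C5-C8 double bond and next to the ring nitrogen. It reasoned that O3 of the oxyl would take H6 from that carbon. It also reasoned that the new radical could spread over the allyl unit and gain from the nitrogen lone pair. It judged that this nitrogen, with its acylamino group, would donate somewhat less than a simple amine. The forecaster inferred a weak C6-H6 bond, clearly weaker than the new hydroxyl bond, and it expected an exothermic step.

Next we come to what should oppose or assist that driving force. The oxyl radical should be electrophilic, so polar effects should help as well. The forecaster judged the radical fairly stabilised and only moderately reactive. It thought that spreading the new radical would need some reorganisation of the ring and nitrogen. It assumed that the association energy of the partners would go unrecovered, which would raise the barrier. The forecaster concluded with one figure for that barrier.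

For the geometry, an exothermic step should make the transition state slightly early, so C6-H6 would be stretched only moderately. The forecaster argued that a thermoneutral transfer should have a shorter oxygen distance, and it expected the early character to offset this. It pictured the hydrogen almost central between the two heavy atoms. The forecaster concluded with one figure for each distance.

We leave all that on the left of the board and turn to the calculation.

As drawn, the step is a hydrogen atom transfer to the phthalimide N-oxyl radical.

One convention for everything we write up here: the scale is gas-phase electronic energy, from the complex of the two partners.

The neural network potential OrbMol v2 produced both energies and geometries. The potential approximates ωB97M-V with def2-TZVPD. Each electronic energy holds a correction from a small network taught on similar steps at the potential's target DFT level.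

The climb comes out as a 16.9 kcal/mol barrier. The blind forecast of 8.5 kcal/mol for the barrier lies 8.4 kcal/mol under the calculated value. The barrier starts from a single conformer and arrangement of the partners, and a lower one may exist.

For the step as a whole we write down a -4.3 kcal/mol reaction energy, between the minima at either end, with the products still together as one complex.

Now the ring of the substrate. The optimised structures give C6-C8 measuring 1.50 Å at the reactant end, a C6-C8 distance of 1.47 Å in the transition state and a C6-C8 distance of 1.39 Å at the path's product end. Its neighbour in the ring has C8-C5 at 1.33 Å at the path's reactant end, a C8-C5 distance of 1.33 Å at the transition state and a C8-C5 distance of 1.37 Å at the path's end.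

We cross the board to the phthalimide oxyl, where we find an N4-O3 separation of 1.25 Å in the path's first minimum, an N4-O3 distance of 1.31 Å at the saddle and an N4-O3 distance of 1.36 Å at the end of the path.

That leaves the two bonds at the hydrogen itself. On the carbon side, the calculation finds C6-H6 at 1.09 Å at the reactant end and a C6-H6 distance of 1.24 Å in the transition structure. The guess of 1.27 Å for C6-H6 is 0.03 Å longer than the calculated value.

The oxygen side remains, and there we write an H6-O3 distance of 1.36 Å at the saddle point and an H6-O3 distance of 0.98 Å at the path's end. The blind guess of 1.27 Å for H6-O3 in the transition structure is 0.09 Å shorter than the calculated value. The electronic energies hold no zero-point energy, and a hydrogen moves in this step.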